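Bonds to make and break in `COC(=O)[c:6]1c(=O)o[cH:2][cH:8][cH:5]1.CCS[CH:9]=[CH2:7]>>CCS[C@@H:9]1[C@@H:2]2OC(=O)[C@@:6](C(=O)OC)([CH:5]=[CH:8]2)[CH2:7]1`: C6-C7 and C2-C9 form, C7-C9, C6-C5 and C8-C2 each drop to a single bond, and C5-C8 rises to a double bond. The step drawn here, read from left to right, is a Diels-Alder reaction of a 2-pyrone with an alkene.

The pyrone `COC(=O)[c:6]1[cH:5][cH:8][cH:2]oc1=O` is a six-membered lactone ring. Its ring oxygen is bonded to the ring carbonyl carbon on one side and to C2 on the other. Going round from C2, the ring carbons run C8, C5, C6, and C6 is bonded to the carbonyl carbon, which closes the ring. The diene is the four-carbon run C6, C5, C8, C2. C2, at one end, carries a hydrogen and the ring oxygen. C6, at the other end, carries the methyl ester group and the lactone carbonyl. C5 and C8 each carry one hydrogen.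

The alkene `[CH2:7]=[CH:9]SCC` is ethyl vinyl sulfide. C9 carries a hydrogen and the sulfur of the ethylthio group, and C7 is the methylene end. As drawn, the methylene end C7 bonds to the ester-bearing C6, and the sulfur-bearing C9 bonds to C2, the diene end attached to the ring oxygen.

The product `CCS[C@H:9]1[CH2:7][C@:6]2(C(=O)OC)[CH:5]=[CH:8][C@H:2]1OC2=O` has a new six-membered carbocycle made of C6, C5, C8, C2, C9 and C7. The lactone stays as a bridge between C6 and C2, so the skeleton is bicyclic. C6 is now a quaternary carbon, and C2 bears the oxygen, a hydrogen and the new bond to C9.

On geometries from B3LYP-D3(BJ)/def2-SVP throughout: electronic energies in the gas phase, with barriers from the separated molecules. 21.5 kcal/mol at M06-2X/def2-TZVP, 21.1 kcal/mol at ωB97M-V/def2-TZVP: this step's barrier moves by -0.4 kcal/mol between the two. Over 36 steps of the class, computed alike, that change has a median of 0.0 kcal/mol; its middle eight tenths run from -0.4 kcal/mol to +0.5 kcal/mol: this step lies at the lower edge of that span. The class's median move, 0.0 kcal/mol, is small: what counts on a next step of this class computed alike is the allowance: the barrier at M06-2X/def2-TZVP with the median added came within 0.5 kcal/mol of the barrier at ωB97M-V/def2-TZVP in eight of ten or more of these steps. This step's own sum, 21.5 kcal/mol, misses its barrier at ωB97M-V/def2-TZVP by 0.4 kcal/mol: within the allowance; with nothing added the two barriers lie 0.4 kcal/mol apart; this step is one of the 36 steps counted.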